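`CC[O:6][C:5]1(CCOC)[N:8]=[N:2]1`

Which bonds are broken and which are made, among C5-N8, C5-N2 and N8-N2, in the step `CC[O:6][C:5]1(CCOC)[N:8]=[N:2]1>>CC[O:6][C:5]CCOC.[N:8]#[N:2]`? As drawn, from left to right, this step is a loss of dinitrogen from a diazirine to a carbene. The two bonds C5-N8 and C5-N2 break, and no pair of atoms that is unbonded on the left is bonded on the right. N8-N2 is drawn double on the left and triple on the right. The reactant `CC[O:6][C:5]1(CCOC)[N:8]=[N:2]1` is a three-membered ring of one carbon and two nitrogens. Its ring carbon, C5, has four bonds: to N8, to N2, to O6 of an ethoxy group, and to a chain of two methylene groups capped by a methoxy group. N8 and N2 carry no substituent; each is bonded only to the other and to C5. Two molecules stand on the right. The carbene `CC[O:6][C:5]CCOC` has C5 with two bonds, one to O6 and one to the chain, and no hydrogen sits on C5. The other product, dinitrogen `[N:8]#[N:2]`, consists of N8 and N2 alone. Every species as drawn is neutral. One set of geometries, optimised at B3LYP-D3(BJ)/def2-SVP, serves both levels; the energies are electronic, in the gas phase; a reaction energy is the difference between the separate, relaxed molecules of the two sides. The reaction energy of this step is 4.7 kcal/mol at B3LYP-D3(BJ)/def2-SVP, -2.7 kcal/mol at B3LYP-D3(BJ)/def2-TZVP: a shift of -7.4 kcal/mol; the reaction energy's sign turns between the two levels. Within the class, over 106 counted steps, shifts run from -8.5 kcal/mol to -7.2 kcal/mol in eight cases of ten, with a median of -7.9 kcal/mol; this step, one of those counted, lies inside that span. With a further step of this class in hand, its reaction energy at B3LYP-D3(BJ)/def2-SVP less 7.9 kcal/mol stands for the one at B3LYP-D3(BJ)/def2-TZVP, allowing 0.7 kcal/mol, that span's farthest reach from its median; that margin is on the change of level alone. On this step: 4.7 kcal/mol less 7.9 kcal/mol gives -3.2 kcal/mol; at B3LYP-D3(BJ)/def2-TZVP the calculation gives -2.7 kcal/mol, a gap of 0.5 kcal/mol, inside the margin; taken over unchanged, the value at B3LYP-D3(BJ)/def2-SVP would lie 7.4 kcal/mol from the one at B3LYP-D3(BJ)/def2-TZVP.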